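I begin with what the forecaster could see. It had the drawn structures, the bonds that change, the level and the medium. It had no number of the calculation: no energy, no length, no bond order.

The step as drawn is `CNC(=O)[C@@H]1C[C@@H:2]2[CH:4]=[N:5][C@H:9]1[N:7]=[N:6]2>>CNC(=O)[C@@H]1C[CH:2]=[CH:4][N:5]=[CH:9]1.[N:6]#[N:7]`.

I read the left side atom by atom. A six-membered ring runs through C2, C4, N5, C9, the carbon with the amide group, and a methylene carbon. N6 and N7 bridge that ring: N6 is bonded to C2, N7 is bonded to C9, and N6 and N7 share a double bond. C4 and N5 share a double bond too. The right side keeps the same six ring atoms, and N6 and N7 have left as dinitrogen. So C2-N6 and N7-C9 break. C2-C4 rises to a double bond. N5-C4 drops to a single bond. C9-N5 rises to a double bond. N6-N7 rises to a triple bond.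

The step drawn here, read from left to right, is a retro-Diels-Alder loss of dinitrogen from the bicyclic adduct of an azine and an alkene.

Now the forecast, which I retell before I touch a number. The forecaster reasoned that a very stable dinitrogen molecule should leave and that the step should be strongly exothermic. It concluded that the transition state should be early. The forecaster pictured N5 feeding its lone pair toward C9 as N7 departs, which is probably mistaken, since that lone pair lies in the plane of the imine, outside the reacting π system. C2 was thought to have no such help. It expected N7-C9 to be the longer bond at the transition state and guessed a length for each of the two. The forecaster thought that the N5-C4 double bond should complete a cyclic flow of electrons, and it reasoned that this should keep the barrier down. It guessed a figure for that barrier as well.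

Now I go to the calculation, and the energies need a frame. Unless the sentence names something else, read every energy as electronic energy at B3LYP-D3(BJ)/def2-TZVP on geometries from B3LYP-D3(BJ)/def2-SVP in the gas phase and every barrier as measured from the reactant at its lowest located minimum.

I take the two ends of the step first. Between them lies a reaction energy of -35.6 kcal/mol between the separate, relaxed molecules of the two sides, in electronic energy at B3LYP-D3(BJ)/def2-TZVP//B3LYP-D3(BJ)/def2-SVP in the gas phase.

Next I look for the saddle point between them. The calculation locates one with a single imaginary frequency of 510i cm-1. The step then has a barrier that comes to 7.4 kcal/mol above the reactant at its lowest located minimum, in electronic energy at B3LYP-D3(BJ)/def2-TZVP//B3LYP-D3(BJ)/def2-SVP in the gas phase. The blind forecast of 22.0 kcal/mol for the barrier in electronic energy above the reactant at its lowest located minimum at B3LYP-D3(BJ)/def2-TZVP//B3LYP-D3(BJ)/def2-SVP in the gas phase was 14.6 kcal/mol too high.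

Now the bridge, one bond at a time. I begin on the C2 side. I start from C2-N6 at 1.51 Å at the reactant end of the path. Next comes C2-N6 at 1.85 Å at the transition state. The forecast of 1.98 Å for C2-N6 was 0.13 Å too long, which counts as a hit.

On the C9 side I start from N7-C9 at 1.51 Å at the reactant end of the path. Next comes N7-C9 at 1.80 Å at the transition state. The forecast of 2.20 Å for N7-C9 was 0.40 Å too long. Side by side, N7-C9 at the transition state, 1.80 Å, is shorter than C2-N6, 1.85 Å.

Now the motion over the saddle point. C2-N6 makes up 55% of the stretching of the two breaking bonds in the imaginary mode, and N7-C9 makes up 45% of the stretching of the two breaking bonds in the imaginary mode.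

Bond orders are my next question. By bond order is meant the Wiberg bond order in the IAO basis, by charge the IAO charge, at B3LYP-D3(BJ)/def2-SVP. The two bridge bonds show a bond order of 0.56 for C2-N6 at the transition state and a bond order of 0.58 for N7-C9. The departing nitrogens show a bond order of 2.34 for N6-N7. In the ring I read a bond order of 1.25 for C2-C4, a bond order of 1.28 for C9-N5 and a bond order of 1.57 for N5-C4.

How many stages does the path have? Along the path the bonds change in one stage. The calculation adds a synchronicity of 0.97 at the transition state.

How far along are the two bridge bonds? C2-N6 stands at 40% of its change in bond order at the transition state, and N7-C9 stands at 38% of its change in bond order. At the transition state, C2-N6 and N7-C9 are about equally far along. The two breaking bonds have made 39% of their change in bond order on average at the transition state. The blind forecast that the transition state would be early holds: the saddle point is early.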